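`[C@H]1(N[C:3](=O)[C@H:6]2[CH2:1][CH2:8][CH2:7][CH2:2][C@H:4]2[C:5](c2cccs2)=O)[C@@H](C)O[C@H]([C@@H]1O)n1cnc2c(NC3CCCC3)ncnc21`

Start with the neighbours of the moving part: an amide carbon C3 hangs on C6, and a ketone carbon C5 hangs on C4, with a thiophene ring bonded at its far side through the ring carbon next to sulfur. `[C@H]1(N[C:3](=O)[C@H:6]2[CH2:1][CH2:8][CH2:7][CH2:2][C@H:4]2[C:5](c2cccs2)=O)[C@@H](C)O[C@H]([C@@H]1O)n1cnc2c(NC3CCCC3)ncnc21` The moving part is the ring C6-C1-C8-C7-C2-C4, with the C4-C6 bond finishing the loop. The step is a cyclohexane ring passing out of its chair. The remaining ring carbons, C1, C8, C7 and C2, are plain methylene groups, while C6 and C4 each keep one hydrogen beside their arm. The amide nitrogen on C3 leads out to a sugar ring with a methyl group and a hydroxyl group, and that sugar ring carries a purine bearing a cyclopentylamino group. The neural network potential OrbMol v2 supplied energies and coordinates. The chair is the one in which C3 on C6 is axial and C5 on C4 is equatorial. Nothing gets made or broken here, as start and end are drawn alike and only the ring's shape changes.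

The forecaster, working blind from the drawing, began with the values for plain cyclohexane and then adjusted them for the cis arms, which it saw held gauche to each other on neighbouring carbons. It reasoned that the axial C3 lost its syn-axial contacts with ring hydrogens as the ring flexed, which ought to trim both the barrier and the twist-boat energy. It kept that relief modest, as both arms were flat trigonal groups that took up little room near the ring and could rotate away from crowding. Working the other way, it judged that the torsion about C6-C4 had to pass through a flattened arrangement near the crest, pushing the arms together, partly eclipsing them and adding a little back to the barrier. It also supposed that in the gas phase the amide hydrogen bonded to the ketone oxygen, or that the arms otherwise attracted each other, and that this gauche contact survived into the twist-boat with little loss. The sugar and purine portion it treated as a distant spectator, unless it folded back over the ring. It settled on a barrier near the parent value and a product a little less strained than the parent twist-boat.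

Now the calculated path, in the order the ring meets it. The ring sets out as a chair and ends as a twist-boat. The total pucker of the ring goes from 0.60 Å in the chair to 0.62 Å at the top and to 0.80 Å in the twist-boat. Energies are gas-phase electronic energy, counted from the starting form. The computation shows a barrier of 7.6 kcal/mol. The path started from a single initial conformer. The guess of 10.3 kcal/mol for the barrier proved 2.7 kcal/mol too high. The end lies 4.1 kcal/mol above the start. That leaves 3.5 kcal/mol for the reverse step. On the end minus the start the forecaster gave 4.6 kcal/mol, which is 0.5 kcal/mol too high. The potential approximates ωB97M-V in def2-TZVPD. Whether this chair is the lower of the two was not computed. This is the first leg of a ring inversion; the way on to the other chair was not computed.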